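`c1(-c2c(C)n(nc2)CC)nc2c(n1C)ncnc2[NH:3][C@@H:4]1[CH2:5][N:6](C(=O)CC)[CH2:1][CH2:2][CH2:7]1`

Same on both sides of this step: every bond, the propanoyl group on N6, the fused heteroaromatic bicycle on N3, the pyrazole carrying its ethyl and methyl groups, and the configuration at C4. The molecule: `c1(-c2c(C)n(nc2)CC)nc2c(n1C)ncnc2[NH:3][C@@H:4]1[CH2:5][N:6](C(=O)CC)[CH2:1][CH2:2][CH2:7]1`. Read the moving part straight off it: the ring C1-C2-C7-C4-C5-N6, with C4 holding N3 and N6 holding the carbonyl carbon. No bond forms or breaks: this is a piperidine ring passing out of its chair. Note the source before anything else. Behind the geometries and energies stands OrbMol v2 (a neural network potential). N3 on C4 is axial in the starting chair. The ring begins as a chair and ends as a boat-like form.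

The forecaster started at N6: with an acyl group on it, that nitrogen sat nearly planar and conjugated with the carbonyl, which flattened the ring there, removed one axial hydrogen and cheapened torsion about the ring bonds at N6. That put the barrier slightly below the one for a plain all-carbon ring, with the half-chair-like transition state partly prepaid. The axial N3 on C4 was seen to have only a pair of gauche contacts across the ring, one of them toward the flattened N6, and moving toward a twist-boat was taken to relieve that modest strain and bring the end down a little. Against that, the forecaster allowed that in the gas phase the N3 hydrogen might lean toward the carbonyl oxygen when that oxygen sat on the C5 side, a weak stabilizing contact in the starting chair. Puckering was thought to strain part of this contact, though a twist form could recover most of it. The large heteroaromatic group was expected simply to rotate away and add little. The forecaster committed to a twist-boat sitting below the usual range for such forms, and to a barrier a little under the plain-ring value.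

Now the calculation's side. The measure is gas-phase electronic energy, from the starting form, unless said otherwise. The path out of the chair crosses a saddle point 8.6 kcal/mol above the start in electronic energy. The path was followed from one initial conformer. On the barrier in electronic energy the forecaster named 9.5 kcal/mol, which is 0.9 kcal/mol too high. The thermal treatment gives 8.7 kcal/mol as the free energy of activation at 298 K (low modes after Grimme). The second minimum sits 5.7 kcal/mol above the first in electronic energy. For end minus start in electronic energy the forecast was 4.0 kcal/mol, 1.7 kcal/mol too low. In free energy at 298 K the end lies at 5.7 kcal/mol against the start. The boat-like form then faces 2.9 kcal/mol in electronic energy for the reverse step. Two geometry entries go beside the energies in my notes. The ring's puckering amplitude moves from 0.56 Å through 0.58 Å at the saddle to 0.75 Å. The sum of the three bond angles at N6 goes from about 360° in the chair to 360° in the transition structure and to about 355° in the boat-like form. The potential imitates ωB97M-V in def2-TZVPD. Whether this chair is the lower of the two was not computed. The step stops before the opposite chair, which was not computed.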